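`Cl[C:9]1=[CH:6][CH:4]=[CH:3]C1.CO/[CH:1]=[CH:2]/C=O>>CO[C@H:1]1[C@@:9]2(Cl)C[C@H:3]([CH:4]=[CH:6]2)[C@@H:2]1C=O`

`Cl[C:9]1=[CH:6][CH:4]=[CH:3]C1.CC/[CH:1]=[CH:2]/C=O>>CC[C@H:1]1[C@@:9]2(Cl)C[C@H:3]([CH:4]=[CH:6]2)[C@@H:2]1C=O`

Each of the two reactions drawn here, read from left to right, is a Diels-Alder reaction.

The methoxy member and the ethyl member share their diene, a five-membered carbon ring with the double bonds C9-C6 and C4-C3, a chlorine atom on C9, and a methylene carbon that links C3 to C9. They also share the core of the dienophile: a double bond C1-C2 with a formyl group on C2, and the substituent on C1 drawn trans to that formyl group. In both reactions two bonds form, C9-C1 and C3-C2, and no bond breaks outright. C1-C2 drops to a single bond, as do C9-C6 and C4-C3, and C6-C4 rises to a double bond. The one group that is changed is the substituent on C1: a methoxy group, bound through its oxygen, in the methoxy member, and an ethyl group, bound through carbon, in the ethyl member. It sits directly on a reacting atom, C1, which takes up the new bond to C9, the carbon that bears chlorine. Each product is a bicyclic compound: a new six-membered ring of C9, C1, C2, C3, C4 and C6, bridged across C3 and C9 by the methylene carbon. Its remaining double bond is C6-C4, chlorine stands on the bridgehead C9, and the formyl group stands on C2.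

For either member a barrier is the height above the separated molecules; one set of geometries, from the gas phase, serves both media; the kind of energy and the level stay the same throughout: electronic energy, at B3LYP-D3(BJ)/def2-SVP; which barrier is the lower is said only for gaps over 1.0 kcal/mol. Each member's transition state is the endo one; the exo paths are not compared here.

In the gas phase one finds a barrier of 14.2 kcal/mol for the methoxy member and of 10.0 kcal/mol for the ethyl member, a gap of 4.2 kcal/mol with the ethyl member as the lower.

The barriers in a conductor-like polarizable continuum model of acetonitrile are 16.7 kcal/mol for the methoxy member and 11.1 kcal/mol for the ethyl member; the gap is 5.6 kcal/mol, and the lower barrier is the ethyl member's.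

The change from the gas phase to the conductor-like model of acetonitrile moves the methoxy member's barrier by +2.5 kcal/mol and the ethyl member's by +1.1 kcal/mol; the ethyl member's barrier less the methoxy member's makes a gap of -4.2 kcal/mol before the change and of -5.6 kcal/mol after, a move of 1.4 kcal/mol.

With 3,860 pairs of 4,097 reactions of this class counted, 0.8 kcal/mol is the median size of a barrier's move and 0.4 kcal/mol that of a gap's; eight of ten gaps move by 1.0 kcal/mol or less; where the gap is called in the gas phase, in 2,234 pairs, the order holds in the conductor-like model of acetonitrile in 1,898, turns in 3 and is too close to call in 333; this pair is one of those counted.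

Turning to a further pair of the class, carry the gap over from the gas phase to the conductor-like model of acetonitrile unchanged and allow 1.0 kcal/mol, which covers eight cases of ten; a barrier by itself moves by 0.8 kcal/mol in the median, at least twice as far as a gap (0.4 kcal/mol); the 1.0 kcal/mol comes from the spread of the gaps' moves and says nothing of the error of the continuum model.

Worked on this pair: a move of 1.4 kcal/mol, beyond the allowance of 1.0 kcal/mol; the pair's order holds: the ethyl member has the lower barrier in the gas phase and in the conductor-like model of acetonitrile.

How often such an estimate holds was counted on some computed cases of the class; for further cases it may hold less often.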